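The forecaster reasoned at first sight that this would be a double hydrogen transfer around a ring of reacting atoms. Before its argument, here is what the drawn structures say. The two reactants are `CC(C)=[C:7]=[NH:1]` and `[H]/N=[CH:6]/[NH2:5]`. The products are `CC(C)=[CH:7][NH2:1]` and `N=[C:6]=[NH:5]`. Two bonds form, C7-H6 and N1-H5. Two bonds break, C6-H6 and N5-H5. In the drawings N5-C6 rises to a double bond, and N1-C7 drops to a single bond. No bond between heavy atoms of the two reactants is made. The reacting atoms are H6, C6, N5, H5, N1 and C7.

The forecaster pictured C7 as the place that would take up a hydride-like hydrogen. It thought that the lone pair on N1 would take the protic hydrogen from N5. The forecaster judged the two methyl groups to be mild donors that should blunt the attack at C7 somewhat. It reasoned that the same groups would steady what it mistook for a new double bond of the product; that carbon-carbon double bond is already present in the reactant. On the side that gives up the hydrogens, the forecaster argued that turning the second reactant into a cumulated product should cost some conjugation. It expected the first reactant to release energy on giving up its own cumulated bonds. The forecaster concluded that the overall energy change would be about even or mildly in favour of the products, so that the transition state should sit in the middle. For the barrier, the forecaster reasoned that hydrogen transfers of this kind should be costly, and it thought that having a carbon-hydrogen bond among those to be broken would add to the cost. The forecaster assumed that the breaking carbon-hydrogen bond would be clearly stretched at the transition state. It expected the new nitrogen-hydrogen bond to be at a stretched distance of much the same kind.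

The energies are electronic energies at B3LYP-D3/TZVP in the gas phase, each side as the set optimised it, each molecule on its own: the energies and the saddle point come from the RGD1 data set, which assigned the saddle point to this reaction with a trained classifier and reports no path followed from it at a DFT level. Ours are the bond orders (Wiberg, IAO basis) and the IAO charges, at B3LYP-D3(BJ)/def2-SVP on the set's geometries.

The geometry comes before the energies. The six reacting atoms form a ring at the saddle point, and each hydrogen sits between the atom it is bonded to in the reactant and the atom it is bonded to in the product. For the hydrogen that goes to nitrogen, the optimised structure has N1-H5 measuring 1.33 Å at the transition state. On this distance, the forecast of 1.30 Å for N1-H5 was 0.03 Å too short, which counts as a hit. The other bond of that same hydrogen appears as N5-H5 measuring 1.24 Å. For the hydrogen on carbon, the saddle point shows C6-H6 measuring 1.38 Å. The forecast of 1.35 Å for C6-H6 was 0.03 Å too short, which counts as a hit. Its new partner is found with C7-H6 measuring 1.30 Å.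

Bond orders put the same picture in another currency. For H6, C6-H6 has made 54% of its change in bond order, and C7-H6 has made 53% of its change in bond order. For H5, N5-H5 has made 45% of its change in bond order, and N1-H5 has made 44% of its change in bond order. Among the bonds between heavy atoms in the ring, there is N5-C6 with a bond order of 1.48 and N1-C7 with a bond order of 1.43. Over all four bonds to hydrogen, the four forming and breaking bonds have made 49% of their change in bond order on average. As to where the saddle point lies between the two sides, the blind forecast that the transition state would be central holds: the saddle point is central.

Now the energies. Between reactants and products the calculation gives a reaction energy of -10.2 kcal/mol. The way back has a reverse barrier above the separate products that comes to 50.7 kcal/mol. In the forward direction the computed result is a barrier above the separate reactants that comes to 40.4 kcal/mol. Regarding that height, the blind forecast of 30.0 kcal/mol for the barrier was 10.4 kcal/mol too low.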